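In both reactions the same bridged ketone gives up its carbonyl bridge. The cyanomethyl member is drawn as `N#CC[C:5]1=[C:3](C(F)(F)F)[C@@H:4]2CC[C@H:9]1[C:7]2=[O:2]>>N#CC[C:5]1=[CH:9]CC[CH:4]=[C:3]1C(F)(F)F.[C-:7]#[O+:2]`, and the propyl member as `CCC[C:5]1=[C:3](C(F)(F)F)[C@H:4]2CC[C@@H:9]1[C:7]2=[O:2]>>CCC[C:5]1=[CH:9]CC[CH:4]=[C:3]1C(F)(F)F.[C-:7]#[O+:2]`. In each, C7 carries O2 and bridges C4 and C9, C3 and C5 are joined by a double bond, and C3 bears a trifluoromethyl group. Two bonds break, C4-C7 and C9-C7, and C7 departs with O2 as carbon monoxide, `[C-]#[O+]`, with C7-O2 rising from a double to a triple bond. In the remaining ring, C3-C5 drops to a single bond, while C4-C3 and C5-C9 each rise to a double bond.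

One thing differs: the group on C5, which is cyanomethyl in one member and propyl in the other. C5 is bonded to C9, and C9 loses its bond to C7. C3 stands between C5 and C4, the other atom that loses a bond. The changed group therefore sits next to a reacting atom at one end of the bridge and one atom further along from the other end. What does the exchange do to the barrier? Do the two breaking bonds differ between the members at the transition state?

Unless something else is named, an energy here is an electronic energy at ωB97M-V/def2-TZVP on geometries from B3LYP-D3(BJ)/def2-SVP in the gas phase and a barrier is counted from the reactant at its lowest located minimum. In the calculation, going from the propyl member to the cyanomethyl member lowers the barrier in electronic energy above the reactant at its lowest located minimum at ωB97M-V/def2-TZVP//B3LYP-D3(BJ)/def2-SVP in the gas phase by 1.5 kcal/mol, from 38.6 kcal/mol to 37.1 kcal/mol.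

The inquiry at the transition state starts with C9-C7, on the atom bonded to C5, and then moves to C4-C7. In the optimised structure of the cyanomethyl member, C9-C7 at the transition state of the cyanomethyl member, 2.13 Å, is longer than C4-C7, 2.05 Å. Turning to the propyl member, C9-C7 at the transition state of the propyl member, 2.14 Å, is longer than C4-C7, 2.07 Å.

Bond orders are Wiberg bond orders in the IAO basis, at B3LYP-D3(BJ)/def2-SVP. On that measure, how far has each bond come? C9-C7 and C4-C7 are about equally far along at the transition state of the cyanomethyl member, and at the transition state of the propyl member, C9-C7 and C4-C7 are about equally far along. Set side by side, the two members are about the same in the C4-C7 distance, the C9-C7 distance, the share of its change in bond order that C4-C7 has made and the share of its change in bond order that C9-C7 has made, all at the transition state. Along the path, the transition state is central in both members.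

Each step ends in carbon monoxide and a diene, `N#CCC1=CCCC=C1C(F)(F)F` for cyanomethyl and `CCCC1=CCCC=C1C(F)(F)F` for propyl. For these end points, the reaction energy in electronic energy between the separate, relaxed molecules of the two sides at ωB97M-V/def2-TZVP//B3LYP-D3(BJ)/def2-SVP in the gas phase for the cyanomethyl member, 5.9 kcal/mol, is lower than that for the propyl member, 8.9 kcal/mol.

How far does the effect on the barrier hang on the method? The barrier in electronic energy above the reactant at its lowest located minimum at B3LYP-D3(BJ)/def2-SVP in the gas phase for the cyanomethyl member, 34.1 kcal/mol, is lower than that for the propyl member, 35.7 kcal/mol.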